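The bonds to be made and broken are named by the labels of `[CH:4]#[CH:7].c1coc(O[BH:6]Oc2ccco2)c1>>c1coc(O[B:6](Oc2ccco2)[CH:4]=[CH2:7])c1`: C4-B6 forms, C7-H6 forms, B6-H6 breaks. As drawn, from left to right, this step is a hydroboration of an alkyne by a free monomeric borane, boron and hydrogen adding to one side over four centres. On the left of the arrow stand two molecules. One is ethyne, `[CH:4]#[CH:7]`, in which C4 and C7 are joined by a triple bond and each carries one unnamed hydrogen atom. Its two carbons are alike as drawn, so the drawing gives one and the same product whichever of them takes boron; the labels record C4 as that carbon. The other molecule is the borane `c1coc(O[BH:6]Oc2ccco2)c1`, in which B6 bears H6 and two furyloxy groups. Each of these groups is an oxygen atom bonded to the ring carbon next to the oxygen of a five-membered furan ring, and the two groups are identical as drawn. On the right of the arrow stands one molecule, `c1coc(O[B:6](Oc2ccco2)[CH:4]=[CH2:7])c1`. C4-C7 drops from a triple to a double bond. C4 is now the boron-bearing end of an ethenyl group on B6, and C7 is its methylene end, holding the former H6 beside the hydrogen atom it carried in ethyne. B6 and H6, neighbours in the borane, stand on adjacent carbons in the product, with the carbon-carbon double bond between them. Throughout this class two molecules become one; everything here is at B3LYP-D3(BJ)/def2-SVP in the gas phase, the geometries and harmonic frequencies too; the two reaction energies told here are taken between the separate, relaxed molecules of the two sides, as the product side's energy less the reactant side's. This step's reaction energy: -54.9 kcal/mol in electronic energy, -50.8 kcal/mol with zero-point energy; the correction is +4.1 kcal/mol. The correction is a change in zero-point energy, the energy that every vibration keeps even at absolute zero: two molecules end as one, so free motion has turned into further vibrations, and the product side holds more zero-point energy. Whatever the class, over 22,029 computed steps in which two molecules become one, the largest with 28 non-hydrogen atoms, the middle one of the corrections is +4.5 kcal/mol; four in five stay between +3.4 kcal/mol and +5.6 kcal/mol; a step of an unknown class can go by this: add 4.5 kcal/mol to its electronic reaction energy, give or take 1.1 kcal/mol. That count is mostly of cycloadditions, though, and a whole class of any kind can lie outside its margin. Counting this class alone, 104 steps give a median correction of +4.4 kcal/mol, four in five between +3.8 kcal/mol and +4.6 kcal/mol; this step's own correction lies inside that range. For a further step of the class: add 4.4 kcal/mol to its electronic reaction energy to obtain the one with zero-point energy; margin 0.6 kcal/mol (how far that range reaches from its median); a margin here is on the correction alone, not on the reaction energy's own accuracy. Worked on this step, the rule by the count of molecules gives -50.4 kcal/mol; computed: -50.8 kcal/mol; 0.4 kcal/mol apart, inside the count's margin of 1.1 kcal/mol. The class's rule on this step: -54.9 kcal/mol plus 4.4 kcal/mol gives -50.5 kcal/mol, 0.3 kcal/mol from the computed -50.8 kcal/mol, inside the class's margin of 0.6 kcal/mol; here the class's rule comes nearer.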